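`[CH3:5][OH:8].N#Cc1cccc([CH:7]=[O:6])c1`

C5 is the carbon of the alcohol: it carries O8, which bears H8, and it also bears H5. C7 is an aldehyde carbon, double-bonded to O6 and attached to a benzene ring, with a cyano group meta to it on the same ring. As drawn, the reaction is `[CH3:5][OH:8].N#Cc1cccc([CH:7]=[O:6])c1>>[CH2:5]=[O:8].N#Cc1cccc([CH2:7][OH:6])c1`. As drawn, from left to right, this step is an uncatalysed transfer of two hydrogens from an alcohol to a carbonyl group. H5 moves from C5 to C7, and H8 moves from O8 to O6. H5-C7 and H8-O6 form, H5-C5 and O8-H8 break, C5-O8 rises to a double bond and C7-O6 drops to a single bond. How high is the saddle point that carries these changes? How many numbers can stand for its height once the kind of energy and the starting point of the count are varied?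

Unless something else is named, an energy here is an electronic energy at ωB97M-V/def2-TZVP on geometries from B3LYP-D3(BJ)/def2-SVP in the gas phase and a barrier is counted from the separated molecules. On that footing the step has a barrier that comes to 31.6 kcal/mol above the separated molecules, in electronic energy at ωB97M-V/def2-TZVP//B3LYP-D3(BJ)/def2-SVP in the gas phase. Zero-point energy comes next, with a barrier that comes to 28.9 kcal/mol above the separated molecules, in electronic energy with zero-point energy at ωB97M-V/def2-TZVP//B3LYP-D3(BJ)/def2-SVP in the gas phase. Enthalpy comes in with a barrier that comes to 27.8 kcal/mol above the separated molecules, in enthalpy at ωB97M-V/def2-TZVP//B3LYP-D3(BJ)/def2-SVP in the gas phase. The free energy of activation is the difference in Gibbs free energy between the transition state and the starting point of the count, the quantity that enters the rate constant of transition-state theory. The harmonic treatment gives a barrier that comes to 40.1 kcal/mol above the separated molecules, in free energy (harmonic, 1 atm) at ωB97M-V/def2-TZVP//B3LYP-D3(BJ)/def2-SVP in the gas phase. The low modes, treated after Grimme, give a barrier that comes to 41.0 kcal/mol above the separated molecules, in free energy (low modes after Grimme, 1 atm) at ωB97M-V/def2-TZVP//B3LYP-D3(BJ)/def2-SVP in the gas phase. A change of standard state brings a barrier that comes to 38.3 kcal/mol above the separated molecules, in free energy (harmonic, 1 M) at ωB97M-V/def2-TZVP//B3LYP-D3(BJ)/def2-SVP in the gas phase. With both changes in place the step has a barrier that comes to 39.1 kcal/mol above the separated molecules, in free energy (low modes after Grimme, 1 M) at ωB97M-V/def2-TZVP//B3LYP-D3(BJ)/def2-SVP in the gas phase.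

Up to here the zero has been the separated molecules. The minimum at the reactant end of the path offers a second zero, the complex that the two molecules form. That minimum serves as the zero for a barrier that comes to 38.5 kcal/mol above the complex of the two partners, in electronic energy at ωB97M-V/def2-TZVP//B3LYP-D3(BJ)/def2-SVP in the gas phase. It also serves as the zero for a barrier that comes to 35.5 kcal/mol above the complex of the two partners, in free energy (low modes after Grimme, 1 M) at ωB97M-V/def2-TZVP//B3LYP-D3(BJ)/def2-SVP in the gas phase. Counted from the complex of the two partners the barrier in electronic energy at B3LYP-D3(BJ)/def2-SVP in the gas phase is 11.8 kcal/mol higher than counted from the separated molecules. One caution: in a basis of this size each partner borrows the other's basis functions once the two are close, which lowers the complex and the transition state by a few kcal/mol against the separated molecules (basis-set superposition).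

Where does the step lead? The path shows a reaction energy that comes to 8.6 kcal/mol between the minima at the two ends of the path, in electronic energy at B3LYP-D3(BJ)/def2-SVP in the gas phase. The step has a reaction energy that comes to 5.7 kcal/mol between the minima at the two ends of the path, in electronic energy at ωB97M-V/def2-TZVP//B3LYP-D3(BJ)/def2-SVP in the gas phase.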